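`C[CH:5]1[C:7](=O)[O:3][CH2:1]1`

Four atoms, C1, O3, C7 and C5, make up the ring in which every bond of this step changes, and at the saddle point the reacting atoms form a ring of four atoms. The starting molecule is `C[CH:5]1[C:7](=O)[O:3][CH2:1]1`. C5 carries a methyl group and is bonded to the methylene carbon C1 and to the carbonyl carbon C7. O3 joins C7 to C1. The products are `C[CH:5]=[CH2:1]` and `O=[C:7]=[O:3]`. Reading from one side of the equation to the other, C5-C7 breaks and C1-O3 breaks. These are the two opposite edges of the four-atom ring. The remaining two edges stay and become the multiple bonds of the fragments: C5-C1 rises to a double bond, and C7-O3 rises to a double bond. The whole change is written `C[CH:5]1[C:7](=O)[O:3][CH2:1]1>>C[CH:5]=[CH2:1].O=[C:7]=[O:3]`.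

The saddle point and the minima on both sides of it were optimised at B3LYP-D3(BJ)/def2-SVP. All other levels are single points on those structures. Two questions are open. How high is the climb from the reactant minimum to the saddle point at each level? How many kilocalories per mole does the number move when the level is changed and the structures are kept?

An energy convention is needed at this point: what follows is electronic energy at B3LYP-D3(BJ)/def2-SVP in the gas phase wherever nothing else is named, with each barrier counted from the minimum at the reactant end of the path. For the climb itself, with the saddle point and the minima on both sides kept as optimised at B3LYP-D3(BJ)/def2-SVP, the barrier in electronic energy above the minimum at the reactant end of the path in the gas phase comes to 41.3 kcal/mol at B3LYP/def2-SVP, 45.8 kcal/mol at M06-2X/def2-TZVP, 44.6 kcal/mol at ωB97M-V/def2-TZVP and 40.7 kcal/mol at B3LYP-D3(BJ)/def2-SVP.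

The second quantity is the energy difference between the two ends of the path. At the geometry's own level the calculation gives a reaction energy of -14.3 kcal/mol in electronic energy between the minima at the two ends of the path at B3LYP-D3(BJ)/def2-SVP in the gas phase. Leaving out the dispersion correction, the calculation gives a reaction energy of -15.0 kcal/mol in electronic energy between the minima at the two ends of the path at B3LYP/def2-SVP//B3LYP-D3(BJ)/def2-SVP in the gas phase. The next functional yields a reaction energy of -13.3 kcal/mol in electronic energy between the minima at the two ends of the path at M06-2X/def2-TZVP//B3LYP-D3(BJ)/def2-SVP in the gas phase. The last functional of the series yields a reaction energy of -12.5 kcal/mol in electronic energy between the minima at the two ends of the path at ωB97M-V/def2-TZVP//B3LYP-D3(BJ)/def2-SVP in the gas phase.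

The shifts of the barrier against the geometry's own level come next, in the same order of levels. According to the calculation, going from B3LYP-D3(BJ)/def2-SVP to B3LYP/def2-SVP//B3LYP-D3(BJ)/def2-SVP, in electronic energy in the gas phase, moves the barrier, counted from the minimum at the reactant end of the path, by 0.6 kcal/mol, which counts as about the same. For the second functional, going from B3LYP-D3(BJ)/def2-SVP to M06-2X/def2-TZVP//B3LYP-D3(BJ)/def2-SVP, in electronic energy in the gas phase, raises the barrier, counted from the minimum at the reactant end of the path, by 5.1 kcal/mol. For the third, going from B3LYP-D3(BJ)/def2-SVP to ωB97M-V/def2-TZVP//B3LYP-D3(BJ)/def2-SVP, in electronic energy in the gas phase, raises the barrier, counted from the minimum at the reactant end of the path, by 3.9 kcal/mol.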